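Which bonds have to be made and broken, label by label, in `C=C/[CH:3]=[N+:1](/C)[CH2-:9].N#CC[CH:5]=[CH2:4]>>C=C[C@@H:3]1[N:1](C)[CH2:9][CH2:4][C@@H:5]1CC#N`? As drawn, from left to right, this step is a 1,3-dipolar cycloaddition of an azomethine ylide to an alkene. Two bonds have to be made, C3-C5 and C9-C4, and every link between atoms already present stays, so nothing is broken outright. Now look at what each partner brings. The ylide `C=C/[CH:3]=[N+:1](\[CH2-:9])C` reacts through the chain C3, N1, C9. C3 is drawn with a double bond to N1 and carries one hydrogen and a vinyl group. N1 bears the formal positive charge and a methyl group. C9 is a methylene end with the formal negative charge, and N1-C9 is drawn single on both sides of the arrow. What about the alkene `[CH2:4]=[CH:5]CC#N`? Its double bond runs between C5 and C4. C4 is the unsubstituted methylene end, and C5 carries one hydrogen and a cyanomethyl group. Which end meets which? You can read it from the labels: C3, the ylide end with the vinyl group, joins C5, the alkene end with the cyanomethyl group, and C9 joins C4. C5-C4 drops to a single bond, and so does N1-C3. And what is new in the product? You now have a five-membered ring of N1, C3, C5, C4 and C9, a pyrrolidine, in which N1 and C9 are neutral. N1 keeps its methyl group, C3 its vinyl group and C5 its cyanomethyl group, and C3 and C5 are stereocentres as drawn. Counted from the complex of the two partners: electronic energies, gas phase, geometries from B3LYP-D3(BJ)/def2-SVP throughout. At M06-2X/def2-TZVP the saddle point lies 2.2 kcal/mol below the separated molecules and above the complex to which they first bind, 7.7 kcal/mol below them: the barriers here count from that complex. Between M06-2X/def2-TZVP and ωB97M-V/def2-TZVP this step's barrier moves by -0.1 kcal/mol: from 5.5 kcal/mol to 5.4 kcal/mol. Eight of ten of the 308 steps of its class computed alike show a move between -0.6 kcal/mol and +0.2 kcal/mol, with a median of -0.3 kcal/mol: this step lies inside that span. The class's median move, -0.3 kcal/mol, is small: what counts on a next step of this class computed alike is the allowance: the barrier at M06-2X/def2-TZVP with the median added came within 0.5 kcal/mol of the barrier at ωB97M-V/def2-TZVP in eight of ten or more of these steps. For this step too the sum came within the allowance: 5.2 kcal/mol, 0.2 kcal/mol from its barrier at ωB97M-V/def2-TZVP; with nothing added the two barriers lie 0.1 kcal/mol apart; this step is one of the 308 steps counted.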